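Notes for later. The forecaster could see the structures, the bonds that change, the level and the medium; it could see no number from the calculation.

The reaction as drawn: `CC(C)/[CH:5]=[S+:7]/[O-:9].CCOC(=O)C[C:3]#[CH:8]>>CCOC(=O)C[C:3]1=[CH:8][C@@H:5](C(C)C)[S:7][O:9]1`.

The step drawn here, read from left to right, is a 1,3-dipolar cycloaddition of a sulfine (a thiocarbonyl oxide) to an alkyne.

Partner A is `CC(C)/[CH:5]=[S+:7]/[O-:9]`, which bears C5, S7 and O9, and partner B is `[CH:8]#[C:3]CC(=O)OCC`, which bears C3 and C8.

Reading the drawing first. Partner A has an isopropyl group on C5, and C5 is joined to S7, which carries O9. Partner B has C8 as its terminal carbon, and C3 carries a methylene that leads on to the ethyl ester group. Two bonds form, C5-C8 and O9-C3. C5-S7 drops to a single bond, and C3 and C8 stay joined by a double bond in the product. The ring that closes holds C3, C8, C5, S7 and O9, five atoms as drawn, with the isopropyl group on C5 and the ester chain on C3.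

Now the forecaster's reasoning. The forecaster judged the alkyne to be unactivated, with the ester group held off by a methylene. It reasoned that such an alkyne should give a moderate electronic barrier. The forecaster thought the lost translational and rotational freedom would add a further cost in free energy. It expected the carbon-carbon bond to form ahead of the carbon-oxygen bond, because the oxygen end would be a poorer nucleophile and tied up in its bond to sulfur. The carbon-oxygen distance at the saddle point should then be the longer of the two. The forecaster pictured the transition state as central overall.

On to the calculation, and to the geometry of the saddle point. The optimised structure has a C5-C8 distance of 2.11 Å at the transition state. The forecast of 2.20 Å for C5-C8 is 0.09 Å longer than the calculated value and counts as a hit.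

For the bond closing on C3, the saddle point has an O9-C3 distance of 2.31 Å. The forecast of 2.42 Å for O9-C3 is 0.11 Å longer than the calculated value and counts as a hit.

For scale, the finished ring carries a C5-C8 distance of 1.51 Å at the product end of the path and an O9-C3 distance of 1.36 Å. Along the whole path, the path runs in one stage.

How far has each bond come by the saddle point? The bond orders are of Wiberg's kind, in the IAO basis and the charges are IAO charges, at B3LYP-D3(BJ)/def2-SVP. The two new bonds carry a bond order of 0.39 for C5-C8 at the transition state and a bond order of 0.24 for O9-C3. The bonds inherited from the reactants show a bond order of 1.32 for C5-S7, a bond order of 2.48 for C8-C3 and a bond order of 1.15 for S7-O9. As progress, C5-C8 stands at 39% of its change in bond order, and O9-C3 stands at 22% of its change in bond order. The two forming bonds have made 30% of their change in bond order on average. The blind forecast that the transition state would be central does not hold: the transition state is early.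

Energies next. Unless something else is named, an energy here is a free energy (low modes after Grimme, 1 M) at ωB97M-V/def2-TZVP on geometries from B3LYP-D3(BJ)/def2-SVP in the gas phase, and a barrier is counted from the separated molecules. Orbitals come up here as well. Partner A has the HOMO of partner A at -6.7 eV at B3LYP-D3(BJ)/def2-SVP and the LUMO of partner A at -1.9 eV at B3LYP-D3(BJ)/def2-SVP. Partner B has the HOMO of partner B at -7.4 eV at B3LYP-D3(BJ)/def2-SVP and the LUMO of partner B at 0.0 eV at B3LYP-D3(BJ)/def2-SVP. Pairing them across the two molecules, the gap from the HOMO of partner B to the LUMO of partner A at B3LYP-D3(BJ)/def2-SVP, 5.5 eV, is smaller than the gap from the HOMO of partner A to the LUMO of partner B at B3LYP-D3(BJ)/def2-SVP, 6.7 eV.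

The electronic climb can be split by partner. The 13.9 kcal/mol of electronic energy to distort partner A, the 9.9 kcal/mol of electronic energy to distort partner B and the electronic interaction energy of -16.6 kcal/mol between them add up to the barrier of 7.2 kcal/mol in electronic energy above the separated molecules at B3LYP-D3(BJ)/def2-SVP in the gas phase.

The step as a whole carries a -38.6 kcal/mol reaction energy in free energy (low modes after Grimme, 1 M) between the separate, relaxed molecules of the two sides at ωB97M-V/def2-TZVP//B3LYP-D3(BJ)/def2-SVP in the gas phase.

What remains is the number for the climb in free energy, where the calculation arrives at a barrier of 32.4 kcal/mol in free energy (low modes after Grimme, 1 M) above the separated molecules at ωB97M-V/def2-TZVP//B3LYP-D3(BJ)/def2-SVP in the gas phase. The blind forecast of 29.0 kcal/mol for the barrier in free energy (low modes after Grimme, 1 M) above the separated molecules at ωB97M-V/def2-TZVP//B3LYP-D3(BJ)/def2-SVP in the gas phase lies 3.4 kcal/mol under the calculated value.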